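Reading the groups off the drawing: `C[C:3](/[CH:5]=[N:4]/c1cccc(C#N)c1)=[N+:1]=[N-:7]>>C[c:3]1[cH:5][n:4](-c2cccc(C#N)c2)[n:7][n:1]1`. As drawn, from left to right, this step is a ring closure of an alpha-diazoimine to a 1,2,3-triazole. C3 bears a methyl group, the diazo nitrogen N1 and C5. C5 bears one hydrogen and a double bond to N4. N4 bears a phenyl ring with a cyano group meta to the ring carbon bound to N4. In the diazo unit, N1 carries the formal plus charge and the terminal N7 the formal minus charge. The open chain runs N7, N1, C3, C5, N4, with N7 and N4 unbonded at its two ends. N4-N7 forms and joins those ends, which closes the five-membered ring of the product, `C[c:3]1[cH:5][n:4](-c2cccc(C#N)c2)[n:7][n:1]1`. In a Kekulé drawing of that ring, N4-C5 and C3-N1 drop to single bonds and C5-C3 rises to a double bond. N4 then has three single bonds, to C5, to N7 and to the phenyl ring. The product as drawn carries no formal charges. A solvent model enters by single points alone, on the geometries optimised in the gas phase; the zero of every barrier is the minimum at the reactant end of the path; the barriers told here are electronic energies, all at B3LYP-D3(BJ)/def2-SVP. For this step the calculation gives a barrier of 7.0 kcal/mol in the gas phase and of 7.8 kcal/mol in a conductor-like polarizable continuum model of acetonitrile; that makes a shift of +0.8 kcal/mol. In the class as counted, 39 steps, the same change of medium shifts the barrier by +0.8 kcal/mol in the median, and by +0.7 kcal/mol to +1.0 kcal/mol in eight of ten; this step, itself counted, lies within that span. Where a further step of this class comes in, the barrier in the conductor-like model of acetonitrile is estimated as the one in the gas phase plus 0.8 kcal/mol; that estimate has a margin of 0.2 kcal/mol (so far does the span reach from its median); the margin takes up the spread of the shift: how near a continuum model comes to a real solvent is another matter. Put to this step, the rule gives 7.0 kcal/mol plus 0.8 kcal/mol, or 7.8 kcal/mol: to the tenth the barrier computed in the conductor-like model of acetonitrile; with nothing added the gap would be 0.8 kcal/mol.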